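`COC(=O)[C:4](C)=[N+:2]=[N-:6].c1coc([C:8]#[N:5])n1`

Which bonds have to be made, and which broken, among C4, N2, N6, C8 and N5? Read them off the reaction with me: `COC(=O)[C:4](C)=[N+:2]=[N-:6].c1coc([C:8]#[N:5])n1>>COC(=O)[C@:4]1(C)[N:2]=[N:6][N:5]=[C:8]1c1ncco1`. As drawn, from left to right, this step is a 1,3-dipolar cycloaddition of a diazo compound to a nitrile.

Look at the left side, where you have two molecules. The diazo compound `COC(=O)[C:4](C)=[N+:2]=[N-:6]` has its diazo unit on C4, with N2 in the middle bearing a formal plus charge and N6 at the end bearing a formal minus charge. What else sits on C4? A methyl group and a methyl ester group. The nitrile `[N:5]#[C:8]c1ncco1` has its cyano group, C8 and N5, on a five-membered ring of three carbons, one oxygen and one nitrogen. C8 is attached to the ring carbon that lies between the oxygen and the nitrogen.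

What is new on the right? Two bonds form: C4-C8 and N6-N5. What is gone? No pair of atoms loses its bond outright. Instead, C4-N2 drops to a single bond, and C8-N5, triple in the nitrile, is a double bond in the product `COC(=O)[C@:4]1(C)[N:2]=[N:6][N:5]=[C:8]1c1ncco1`. This product is one molecule with a five-membered ring of C4, N2, N6, N5 and C8, and it carries neither formal charge. C4 now bears four different groups: the methyl group, the ester group, N2 and C8. The drawing gives that centre one configuration. And what sits at C8? The ring of oxygen and nitrogen, beside the double bond to N5 and the new bond to C4.

The geometries come from B3LYP-D3(BJ)/def2-SVP and stay the same at both levels; the comparison is of electronic energies in the gas phase; a reaction energy is the difference between the separate, relaxed molecules of the two sides. This step's reaction energy reads -11.0 kcal/mol at B3LYP-D3(BJ)/def2-SVP and -15.0 kcal/mol at ωB97M-V/def2-TZVP: a shift of -4.0 kcal/mol. Among the 63 steps counted for this class, shifts run from -4.2 kcal/mol to -0.4 kcal/mol in eight cases of ten, with a median of -2.8 kcal/mol; among those counted, this step lies inside that span. With a further step of this class in hand, the estimate of the reaction energy at ωB97M-V/def2-TZVP is the value at B3LYP-D3(BJ)/def2-SVP less 2.8 kcal/mol, give or take 2.4 kcal/mol, as far as that span reaches from the median; such a margin covers the move from one level to the other and says nothing of the error left at the second. On this step: -11.0 kcal/mol less 2.8 kcal/mol gives -13.8 kcal/mol, against -15.0 kcal/mol at ωB97M-V/def2-TZVP; the two values lie 1.2 kcal/mol apart, inside the margin.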